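In `N#CC[C@@:1]1([Br:9])[N:8]=[N:3]1>>N#CC[C:1][Br:9].[N:8]#[N:3]`, a bromine atom, Br9, and a methylene group bearing a cyano group sit on the reacting carbon C1. The step drawn here, read from left to right, is a loss of dinitrogen from a diazirine to a carbene. The reactant is a three-membered ring of C1, N3 and N8, with a double bond drawn between the two nitrogens. Each nitrogen has ring neighbours alone and carries no substituent. On the product side stand two molecules. One is the carbene, in which C1 has two neighbours, Br9 and the methylene carbon. The other is dinitrogen, made up of N3 and N8. C1-N8 and C1-N3 break. N8-N3 rises to a triple bond. No bond forms between atoms that were apart in the reactant. No formal charge is drawn on any atom of either side. Each reaction energy is taken between the separate, relaxed molecules of the two sides; the comparison is of electronic energies in the gas phase; the geometries come from B3LYP-D3(BJ)/def2-SVP and stay the same at both levels. From B3LYP-D3(BJ)/def2-SVP to ωB97M-V/def2-TZVP this step's reaction energy goes from 13.7 kcal/mol to 8.6 kcal/mol: a shift of -5.1 kcal/mol. For this class (107 counted steps), shifts run from -6.8 kcal/mol to -5.3 kcal/mol in eight cases of ten, with a median of -6.2 kcal/mol; among those counted, this step lies over that span. As to a further step of the class, take 6.2 kcal/mol off its reaction energy at B3LYP-D3(BJ)/def2-SVP to estimate the one at ωB97M-V/def2-TZVP, allowing 0.9 kcal/mol, that span's farthest reach from its median; the margin is on the shift between the two levels alone, not on how accurate either level is. Worked on this step, 13.7 kcal/mol less 6.2 kcal/mol makes 7.5 kcal/mol, where ωB97M-V/def2-TZVP gives 8.6 kcal/mol, 1.1 kcal/mol away, outside the margin.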